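The bonds that have to be made and broken are read off the labels of the reaction as drawn: `Fc1cc(F)cc([C:9]([CH:3]=[C:2]=[O:4])=[O:1])c1.C[C:5]#[CH:10]>>C[c:5]1[c:2](=[O:4])[cH:3][c:9](-c2cc(F)cc(F)c2)[o:1][cH:10]1`. As drawn, from left to right, this step is a [4+2] cycloaddition of an alpha-oxoketene with an alkyne to a 4H-pyran-4-one. Two bonds have to be made, O1-C10 and C2-C5, and none has to be broken: every pair of atoms joined in the reactants stays joined in the product, while the order of several bonds changes. In the alpha-oxoketene `[O:4]=[C:2]=[CH:3][C:9](=[O:1])c1cc(F)cc(F)c1`, O1 is the oxygen of a ketone carbonyl group at C9. C9 is joined by a single bond to C3, which carries one hydrogen and belongs to the ketene unit, with C2 as its central carbon and O4 as its oxygen. C9 also bears a phenyl ring with two fluorine atoms, each meta to the ring carbon attached to C9; none of the bonds of this ring changes. The alkyne `[CH:10]#[C:5]C` is propyne: C5 bears the methyl group, C10 bears a hydrogen, and a triple bond joins the two. As drawn, O1-C10 links the carbonyl oxygen to the hydrogen-bearing end of the alkyne, and C2-C5 links the central ketene carbon to the methyl-bearing end. O1-C9 drops to a single bond, C3-C2 drops to a single bond, and C9-C3 rises to a double bond. C10-C5 drops from a triple to a double bond. O4 stands on C2 by a double bond on both sides of the arrow, as drawn. The product `C[c:5]1[cH:10][o:1][c:9](-c2cc(F)cc(F)c2)[cH:3][c:2]1=[O:4]` is a six-membered ring of five carbons and one oxygen. In it, O1 bears C9 and C10, C10 keeps its hydrogen, C5 its methyl group, C3 its hydrogen, and C9 the fluorinated phenyl ring, while C2 is now a ring ketone carbon. In this class two molecules meet at the saddle point; level, geometries and harmonic frequencies: B3LYP-D3(BJ)/def2-SVP; ideal gases, 298.15 K, 1 atm each; barriers count from the separated molecules. The Gibbs free energy of activation is the electronic barrier plus the changes in zero-point energy and thermal enthalpy, plus the entropy term, which is minus the temperature times the change in entropy. This reaction's barrier: 16.1 kcal/mol in electronic energy, 28.6 kcal/mol in free energy; the correction is +12.5 kcal/mol. Two molecules become one unit at the saddle point, so free motion turns into vibration: the entropy term alone comes to +11.8 kcal/mol. 239 reactions counted for the class: a median correction of +12.7 kcal/mol, four in five between +11.4 kcal/mol and +13.9 kcal/mol; here it lies inside that range. A margin of 1.3 kcal/mol around the electronic barrier plus 12.7 kcal/mol took in at least four in five of these reactions: keep it for a further reaction. For this reaction the sum is 28.8 kcal/mol, the computed barrier 28.6 kcal/mol: a gap of 0.2 kcal/mol, inside the margin. With the geometries unchanged, a better level, ωB97M-V/def2-TZVP, gives this step an electronic barrier of 24.3 kcal/mol.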